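`[CH2:3]=[S+:1][O-:2].C[C:4](C)=[CH:6]C(F)(F)F>>C[C:4]1(C)[CH2:3][S:1][O:2][C@H:6]1C(F)(F)F`

`[CH2:3]=[S+:1][O-:2].C[C:4](C)=[CH:6]C(F)F>>C[C:4]1(C)[CH2:3][S:1][O:2][C@H:6]1C(F)F`

Read from left to right, both reactions drawn here are of one class: each is a 1,3-dipolar cycloaddition of a sulfine (a thiocarbonyl oxide) to an alkene.

One change separates the two: the group on C6 is trifluoromethyl in the trifluoromethyl member and difluoromethyl in the difluoromethyl member, a hydrogen standing in place of one fluorine. Everything else is shared, and one description does for both. The sulfine is the three-atom unit: methylene carbon C3 double-bonded to S1, which carries a formal plus charge, and S1 single-bonded to O2, which carries a formal minus charge. The alkene has C4 double-bonded to C6; C4 bears two methyl groups, and C6 bears one hydrogen and the fluorinated group. Two bonds form, C3-C4 and O2-C6, tying the ends of the sulfine to the two alkene carbons. C3-S1 drops to a single bond, and C4-C6 drops to a single bond. The varied group sits directly on a reacting atom: C6 is an end of the alkene and takes the new bond to O2, while the group's own carbon takes no new bond. Each product is a neutral ring of five atoms, running C3, S1, O2, C6, C4, with sulfur and oxygen adjacent. The two methyl groups stay on C4, and the fluorinated group stays on C6, outside the ring.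

All barriers here come from one level, B3LYP-D3(BJ)/def2-SVP, in the gas phase; for either member a barrier is the height above the separated molecules; one set of geometries, from B3LYP-D3(BJ)/def2-SVP, serves both kinds of energy, and the harmonic frequencies come from there too; gaps of 1.0 kcal/mol or less are left uncalled; 298.15 K and 1 atm, ideal gas, are the conditions of the free energies; the free energy, unlike the electronic energy, counts that two separate molecules give up free motion to reach one saddle point.

In electronic energy the barrier is 12.3 kcal/mol for the trifluoromethyl member and 11.3 kcal/mol for the difluoromethyl member; the gap, 1.0 kcal/mol, is too close to call.

For the trifluoromethyl member the barrier in free energy is 27.9 kcal/mol, for the difluoromethyl member it is 26.6 kcal/mol: the difluoromethyl member has the lower one, by 1.3 kcal/mol.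

With the change of the kind of energy the trifluoromethyl member's barrier moves by +15.6 kcal/mol and the difluoromethyl member's by +15.3 kcal/mol; the difluoromethyl member's barrier less the trifluoromethyl member's makes a gap of -1.0 kcal/mol before the change and of -1.3 kcal/mol after, a move of 0.3 kcal/mol.

For the 436 pairs counted in this class, which 356 reactions make up, barriers move by 14.8 kcal/mol in the median, gaps by 0.4 kcal/mol, each taken without its sign; in eight of ten pairs the gap moves by 0.8 kcal/mol at most; 297 of the pairs have a gap that is called in electronic energy: in free energy the order is kept in 245 of these, turned round in none and too close to call in 52; this pair is one of those counted.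

Should a further pair of this class come up, the gap in electronic energy carries over to free energy as it is, within 0.8 kcal/mol in eight cases of ten; against a gap's 0.4 kcal/mol, a barrier's own median move is 14.8 kcal/mol: twice as much or more; the 0.8 kcal/mol comes from the spread of the gaps' moves and holds nothing of the error of the harmonic treatment.

With 0.3 kcal/mol, the move of this pair's gap lies within the 0.8 kcal/mol that eight of ten keep; too close to call in electronic energy, the pair's order is called in free energy: the difluoromethyl member has the lower barrier.

How often such an estimate holds was counted on some computed cases of the class; for further cases it may hold less often.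

Oxidised sulfur needs a larger basis than def2-SVP. Outside that comparison, on the same geometries, the more reliable ωB97M-V/def2-TZVP gives electronic barriers of 24.6 kcal/mol for the trifluoromethyl member and 23.0 kcal/mol for the difluoromethyl member.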